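In `c1ccc([C:1]#[N+:6][CH2-:2])cc1.COC[C:8]#[N:5]>>COC[C:8]1=[N:5][CH2:2][N:6]=[C:1]1c1ccccc1`, two bonds have to be made, C1-C8 and C2-N5, and no bond is drawn as breaking. As drawn, from left to right, this step is a 1,3-dipolar cycloaddition of a nitrile ylide to a nitrile. Two molecules stand on the left. The nitrile ylide `[CH2-:2][N+:6]#[C:1]c1ccccc1` is a chain of three atoms, C1, N6 and C2, with a triple bond between C1 and N6; N6 carries a formal positive charge and C2 a formal negative charge. C1 bears a phenyl ring, and C2 is a methylene end with two hydrogens. The nitrile `COC[C:8]#[N:5]` has a triple bond between C8 and N5; C8 bears a methoxymethyl group, and N5 is a terminal atom with no substituent. One molecule stands on the right, `COC[C:8]1=[N:5][CH2:2][N:6]=[C:1]1c1ccccc1`, and it carries no formal charges. It contains a five-membered ring of three carbon atoms and two nitrogen atoms. In that ring, C2 is the methylene carbon between N5 and N6. C8-N5 is drawn there as a double bond, and C1 and N6 are likewise linked by a double bond. C1 and C8 are now neighbours, each with three bonded atoms and neither with a hydrogen. Electronic energies in the gas phase are used throughout; the two levels differ in how the energy is computed, not in the structures: the geometries are those of B3LYP-D3(BJ)/def2-SVP; a reaction energy is the difference between the separate, relaxed molecules of the two sides. At M06-2X/def2-TZVP this step's reaction energy is -62.0 kcal/mol; at ωB97M-V/def2-TZVP it is -66.2 kcal/mol; that is a shift of -4.2 kcal/mol. Among the 39 steps counted for this class, shifts run from -4.1 kcal/mol to -3.3 kcal/mol in eight cases of ten, with a median of -3.8 kcal/mol; this step, one of those counted, lies under that span. For a further step of this class, the estimate of the reaction energy at ωB97M-V/def2-TZVP is the value at M06-2X/def2-TZVP less 3.8 kcal/mol, give or take 0.5 kcal/mol, that span's farthest reach from its median; the margin is on the shift between the two levels alone, not on how accurate either level is. For this step the rule yields -62.0 kcal/mol less 3.8 kcal/mol, that is -65.8 kcal/mol; the calculation at ωB97M-V/def2-TZVP has -66.2 kcal/mol, a gap of 0.4 kcal/mol, inside the margin; since the margin is the span's longer side, a step beyond the end nearer the median can still lie inside it.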